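`CC(C)(C)/[CH:1]=[CH:9]/[CH:7]=[CH2:3].N#C[C:2]#[CH:8]>>CC(C)(C)[C@@H:1]1[CH:9]=[CH:7][CH2:3][CH:8]=[C:2]1C#N`

`C[Si](C)(C)/[CH:1]=[CH:9]/[CH:7]=[CH2:3].N#C[C:2]#[CH:8]>>C[Si](C)(C)[C@@H:1]1[CH:9]=[CH:7][CH2:3][CH:8]=[C:2]1C#N`

Taken from left to right as drawn, each of the two reactions is a Diels-Alder reaction with an alkyne as the dienophile.

The tert-butyl member and the trimethylsilyl member have the same alkyne on the left-hand side: a triple bond C8-C2, with a cyano group on C2 and a hydrogen on C8. Its partner in each case is a diene, the open chain of C1, C9, C7 and C3, ending in a methylene group at C3. On the right-hand side of each reaction stands one molecule, a six-membered ring of C1, C9, C7, C3, C8 and C2. The ring has two bonds that the left-hand side lacks: C3-C8 forms and C1-C2 forms. No link between two atoms is gone. C9-C1 and C3-C7 each drop to a single bond, C7-C9 rises to a double bond, and C8-C2 drops to a double bond. The one group that is changed sits on C1: a tert-butyl group in the tert-butyl member, a trimethylsilyl group in the trimethylsilyl member. C1 is itself an atom whose bonds change, so on both sides of the arrow the group stands directly on such an atom: on the left on the end of the diene, on the right on the ring carbon that carries C1-C2.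

Two reaction energies within 1.0 kcal/mol of each other are too close to call; otherwise the more negative one is named as the lower; the same structures, those optimised at B3LYP-D3(BJ)/def2-SVP, are used at both levels; either member's reaction energy is a difference between the separate, relaxed molecules of the two sides: right-hand side less left-hand side; the reaction energies compared are electronic ones, for the gas phase.

For the reaction energy at M06-2X/def2-TZVP the calculation returns -63.0 kcal/mol for the tert-butyl member and -66.5 kcal/mol for the trimethylsilyl member; the trimethylsilyl member's reaction energy is the lower of the two, by 3.5 kcal/mol.

Taken at ωB97M-V/def2-TZVP, the reaction energy is -66.1 kcal/mol in the tert-butyl member's case and -69.0 kcal/mol in the trimethylsilyl member's; the trimethylsilyl member's reaction energy is the lower of the two, by 2.9 kcal/mol.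

On paper, the trimethylsilyl member's reaction forwards and the tert-butyl member's backwards add up to an exchange, whose energy is the trimethylsilyl member's reaction energy less the tert-butyl member's.

Putting ωB97M-V/def2-TZVP in place of M06-2X/def2-TZVP shifts the tert-butyl member's reaction energy by -3.1 kcal/mol and the trimethylsilyl member's by -2.5 kcal/mol; the difference was -3.5 kcal/mol and becomes -2.9 kcal/mol: a change of 0.6 kcal/mol.

Within the class (112 counted pairs from 157 reactions), the median shift of a reaction energy is 3.9 kcal/mol in size, the median change of a difference 0.2 kcal/mol; eight in ten differences change by 0.5 kcal/mol or less; a lower member can be named at M06-2X/def2-TZVP in 89 pairs: at ωB97M-V/def2-TZVP the same member is lower in 83, the other in none, and the call is too close in 6; this pair was itself counted for the class.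

If a pair is a new one of this class, the difference at M06-2X/def2-TZVP serves as the estimate at ωB97M-V/def2-TZVP, to within 0.5 kcal/mol eight times out of ten; in 83 of the 89 ranked pairs the lower member stays the same; one reaction energy alone shifts by 3.9 kcal/mol in the median, at least double the 0.2 kcal/mol of a difference; the 0.5 kcal/mol reflects how the differences scatter, not how accurate either level is.

Held against that rule, this pair's difference changes by 0.6 kcal/mol, outside the rule's 0.5 kcal/mol; at M06-2X/def2-TZVP as at ωB97M-V/def2-TZVP, the lower reaction energy belongs to the trimethylsilyl member.

How often such an estimate holds was counted on some computed cases of the class; for further cases it may hold less often.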